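Which bonds change when this molecule splits in two, and how far is its barrier corrected?

Start from the ring of four reacting atoms at the saddle point, in this reaction: `C=[C:9]([O:3][C:8](C)=O)[C:2](N)=O>>C[C:8](=O)[C:2](N)=O.C=[C:9]=[O:3]`. This step is classed by the bonds that change in it: a carbon-carbon bond forms, a carbon-carbon bond breaks, a carbon-oxygen bond breaks and a carbon-oxygen single bond becomes a double bond; the other members are steps that start from one molecule, taken from two public data sets and computed anew, that share this pattern. For the class it counts which bonds change and which of them share an atom, nothing else in the molecule; no member has more than 10 non-hydrogen atoms.

The reactant `C=[C:9]([O:3][C:8](C)=O)[C:2](N)=O` is built around C9, which bears a methylene end by a double bond and carries O3 and C2 by single bonds. O3 links C9 to C8, the carbon of an acetyl group, where C8 bears a methyl group and a doubly bonded oxygen. C2 is the carbon of a primary amide group, with its own doubly bonded oxygen and an amino group. As drawn, the chain runs from C2 through C9 and O3 to C8.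

C2-C9 breaks, and C8-O3 breaks. C8-C2 forms, and in the product `CC(=O)C(N)=O` it links the acetyl carbon directly to the amide carbon. C9-O3 rises to a double bond, and the second product is ketene, `C=[C:9]=[O:3]`, where C9 bears two double bonds, one to the methylene carbon and one to O3.

Measured from the minimum at the reactant end of the path, the two barriers share one level, B3LYP-D3(BJ)/def2-SVP in the gas phase, which also gave geometries and harmonic frequencies; in this class one molecule passes through the saddle point. At absolute zero the vibrations still hold energy, the zero-point energy; its change up to the saddle point corrects the electronic barrier. The electronic barrier of this step, 83.0 kcal/mol, becomes 79.3 kcal/mol with zero-point energy: the correction amounts to -3.7 kcal/mol. 101 steps of the class are counted: their median correction is -3.2 kcal/mol, and four of five run from -4.4 kcal/mol to -2.2 kcal/mol; this step's correction lies inside that range. Taking 3.2 kcal/mol off the electronic barrier of each of these steps gave the one with zero-point energy to within 1.2 kcal/mol in at least four cases in five: the margin to keep. On this step the rule predicts 79.8 kcal/mol, the calculation finds 79.3 kcal/mol, 0.5 kcal/mol away, inside the margin.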